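How high is the barrier of this step, and what number does one get for each kind of energy and each starting point of the count?

The structures in `Clc1ccc([C:6]#[N+:4][S-:2])cc1.CO[CH:8]=[CH2:5]>>CO[C@@H:8]1[S:2][N:4]=[C:6](c2ccc(Cl)cc2)[CH2:5]1` show a para-chlorophenyl group on C6, with N4 next to it and S2 at the end of the chain, bearing a formal negative charge. In the other molecule a methoxy group sits on C8, and C5 is a methylene end. C6-C5 forms and S2-C8 forms. C5-C8, drawn double, drops to a single bond. C6-N4, a triple bond as drawn, is a double bond in the product. The product `CO[C@H]1CC(c2ccc(Cl)cc2)=NS1` holds a five-membered ring.

The step drawn here, read from left to right, is a 1,3-dipolar cycloaddition of a nitrile sulfide to an alkene.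

From the structures one would expect this nitrile sulfide to be a highly reactive, poorly stabilised dipole, so its barrier should lie below that of a hydrocarbon cycloaddition. The forecaster reasoned that the lost conjugation at the methoxy-bearing alkene would keep the climb from being trivial. The forecaster judged that a weak, high-energy dipole and a carbon-carbon double bond would give way to two new single bonds, so the step should be strongly downhill. It reasoned that the new sulfur-carbon bond would be weak, and that this should leave the step less downhill than a nitrile oxide addition.

Barriers are counted from the separated molecules; unless something else is named they are given in electronic energy, in the gas phase, at ωB97M-V/def2-TZVP//B3LYP-D3(BJ)/def2-SVP.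

The calculation finds a barrier in electronic energy above the separated molecules at ωB97M-V/def2-TZVP//B3LYP-D3(BJ)/def2-SVP in the gas phase that comes to 8.9 kcal/mol. The blind forecast of 11.0 kcal/mol for the barrier in electronic energy above the separated molecules at ωB97M-V/def2-TZVP//B3LYP-D3(BJ)/def2-SVP in the gas phase was 2.1 kcal/mol too high.

The answer now depends on the kind of energy. Zero-point energy is the vibrational energy that a molecule keeps even at absolute zero. Including it brings a barrier in electronic energy with zero-point energy above the separated molecules at ωB97M-V/def2-TZVP//B3LYP-D3(BJ)/def2-SVP in the gas phase that comes to 9.5 kcal/mol. Enthalpy comes next, with a barrier in enthalpy above the separated molecules at ωB97M-V/def2-TZVP//B3LYP-D3(BJ)/def2-SVP in the gas phase that comes to 9.3 kcal/mol. The harmonic treatment then yields a barrier in free energy (harmonic, 1 atm) above the separated molecules at ωB97M-V/def2-TZVP//B3LYP-D3(BJ)/def2-SVP in the gas phase that comes to 21.0 kcal/mol. Treating the low modes after Grimme gives a barrier in free energy (low modes after Grimme, 1 atm) above the separated molecules at ωB97M-V/def2-TZVP//B3LYP-D3(BJ)/def2-SVP in the gas phase that comes to 21.8 kcal/mol. A change of standard state brings a barrier in free energy (harmonic, 1 M) above the separated molecules at ωB97M-V/def2-TZVP//B3LYP-D3(BJ)/def2-SVP in the gas phase that comes to 19.2 kcal/mol. The same change, applied to the low-mode treatment, brings a barrier in free energy (low modes after Grimme, 1 M) above the separated molecules at ωB97M-V/def2-TZVP//B3LYP-D3(BJ)/def2-SVP in the gas phase that comes to 19.9 kcal/mol.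

The starting point of the count is the remaining choice. The two partners also form a complex, and from this zero the step has a barrier in electronic energy above the complex of the two partners at ωB97M-V/def2-TZVP//B3LYP-D3(BJ)/def2-SVP in the gas phase that comes to 14.9 kcal/mol. The low-mode treatment from the same zero gives a barrier in free energy (low modes after Grimme, 1 atm) above the complex of the two partners at ωB97M-V/def2-TZVP//B3LYP-D3(BJ)/def2-SVP in the gas phase that comes to 16.2 kcal/mol.

Now for where the step leads. The step has a reaction energy in electronic energy between the separate, relaxed molecules of the two sides at ωB97M-V/def2-TZVP//B3LYP-D3(BJ)/def2-SVP in the gas phase that comes to -51.2 kcal/mol. The blind forecast of -42.0 kcal/mol for the reaction energy in electronic energy between the separate, relaxed molecules of the two sides at ωB97M-V/def2-TZVP//B3LYP-D3(BJ)/def2-SVP in the gas phase was 9.2 kcal/mol too high. The path has a reaction energy in electronic energy between the minima at the two ends of the path at ωB97M-V/def2-TZVP//B3LYP-D3(BJ)/def2-SVP in the gas phase that comes to -45.2 kcal/mol.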